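What does the transition state of the reaction `C/[N+:7]([CH2-:2])=[CH:8]/C.c1cncc(C[C:1]#[CH:4])c1>>C[N:7]1[CH2:2][C:1](Cc2cccnc2)=[CH:4][C@@H:8]1C` look like, and how high is its barrier?

On seeing the two structures, the forecaster thought that the ylide would add across the carbon-carbon triple bond of the other molecule. The step drawn here, read from left to right, is a 1,3-dipolar cycloaddition of an azomethine ylide to an alkyne. Partner A is `[CH2-:2]/[N+:7](C)=[CH:8]\C`, which bears C2, N7 and C8, and partner B is `[CH:4]#[C:1]Cc1cccnc1`, which bears C1 and C4. The drawing shows that C8-C4 and C2-C1 are the two bonds that form, and they close a five-membered ring of N7, C2, C1, C4 and C8 in the product `C[C@H:8]1[CH:4]=[C:1](Cc2cccnc2)[CH2:2][N:7]1C`. C8-N7 drops to a single bond. C4-C1 is drawn triple in partner B and double in the product. C8 bears a methyl group, C2 bears only hydrogens, and C1 bears the methylene link to the pyridine ring.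

The barrier was the forecaster's next concern. The forecaster reasoned that the triple bond of partner B would not be strongly activated toward the dipole, because the alkyne bears no electron-withdrawing group. The forecaster judged that this would push the barrier up. It reasoned that the ring closure would be very exothermic, since two strong single bonds would replace one pi bond of the alkyne and the weak delocalization of the ylide. It concluded that the transition state should be early, with both forming bonds still long.

The forecaster thought that the two new bonds would differ in how far they had formed. It reasoned that the unsubstituted methylene end C2 would be more exposed and more nucleophilic than C8. The forecaster assumed that the methyl group on C8 would also hold back C8-C4. C2-C1 should therefore be the shorter forming bond at the transition state, and C8-C4 should be the longer one.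

The height of the step comes first. The setting, unless another is named: electronic energy, ωB97M-V/def2-TZVP//B3LYP-D3(BJ)/def2-SVP, the gas phase, with a barrier measured from the complex of the two partners. The calculation gives a 6.8 kcal/mol barrier above the complex of the two partners, in electronic energy at ωB97M-V/def2-TZVP//B3LYP-D3(BJ)/def2-SVP in the gas phase. The blind forecast of 15.0 kcal/mol for the barrier in electronic energy above the complex of the two partners at ωB97M-V/def2-TZVP//B3LYP-D3(BJ)/def2-SVP in the gas phase was 8.2 kcal/mol too high. Over the whole step, the computed path arrives at a reaction energy that comes to -79.9 kcal/mol between the minima at the two ends of the path, in electronic energy at ωB97M-V/def2-TZVP//B3LYP-D3(BJ)/def2-SVP in the gas phase. As for its course, the path has a single stage.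

The cost of reaching the saddle point can be split by partner. The electronic distortion energy of partner A at B3LYP-D3(BJ)/def2-SVP in the gas phase, 6.5 kcal/mol, and that of partner B, 7.3 kcal/mol, are about the same. Their contact brings an electronic interaction energy of -16.6 kcal/mol between the two distorted partners at the transition state at B3LYP-D3(BJ)/def2-SVP in the gas phase. For the frontier orbitals of the two partners, the gap from the HOMO of partner B to the LUMO of partner A at B3LYP-D3(BJ)/def2-SVP, 7.1 eV, is larger than the gap from the HOMO of partner A to the LUMO of partner B at B3LYP-D3(BJ)/def2-SVP, 3.2 eV.

Now the two forming bonds. The optimised structure has C8-C4 at 2.48 Å at the transition state. The forecast of 2.45 Å for C8-C4 was 0.03 Å too short, which counts as a hit. The other forming bond shows C2-C1 at 2.50 Å. The forecast of 2.25 Å for C2-C1 was 0.25 Å too short. The product ring has C8-C4 at 1.51 Å at the product end of the path and C2-C1 at 1.51 Å.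

Lengths alone leave open how far the electrons have moved, and bond orders speak to that. The bond orders are of Wiberg's kind, in the IAO basis and the charges are IAO charges, at B3LYP-D3(BJ)/def2-SVP. The bond order of C8-C4 at the transition state, 0.22, and that of C2-C1, 0.22, are about the same. The bonds inside the two partners stand at a bond order of 1.34 for C8-N7 at the transition state, a bond order of 1.32 for C2-N7 and a bond order of 2.62 for C4-C1. In terms of progress, C8-C4 stands at 21% of its change in bond order, and C2-C1 stands at 20% of its change in bond order. C8-C4 and C2-C1 are about equally far along at the transition state. On average the two forming bonds stand at 20% of their change in bond order at the transition state. The blind forecast that the transition state would be early holds: this is an early transition state.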